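Student: Which bonds have to be made and broken in `C=[C:9](/[C:1](C)=[N:2]/N)[NH:3]C>>C=[C:9]=[C:1](C)[N:2](N)[NH:3]C`, and what does the calculation give for its barrier?

Tutor: N3-N2 has to be made and N3-C9 has to be broken. This step is classed by the bonds that change in it: a nitrogen-nitrogen bond forms, a carbon-nitrogen bond breaks, a carbon-carbon single bond becomes a double bond and a carbon-nitrogen double bond becomes a single bond; the other members are steps that start from one molecule, taken from a public data set and computed anew, that share this pattern. Of a structure only the changing bonds, and which of them have an atom in common, decide on membership; 9 non-hydrogen atoms is the largest member's size.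

Start with the reactant, `C=[C:9]([NH:3]C)/[C:1](C)=[N:2]/N`. It is a hydrazone and an enamine in one molecule. C1 bears a methyl group and is joined by a double bond to N2, and N2 carries an amino group. The third neighbour of C1 is C9, an alkene carbon with a methylene end. C9 also bears N3, the nitrogen of a methylamino group, and N3 carries one hydrogen beside its methyl group. At the saddle point the reacting atoms N3, N2, C1 and C9 form a ring of four atoms. C1-N2 drops to a single bond and C1-C9 rises to a double bond. The product, `C=[C:9]=[C:1](C)[N:2](N)[NH:3]C`, is an allene: C9 now stands between two double bonds, one to the methylene end and one to C1. N2 now has three single bonds, to C1, to its amino group and to N3, and the three nitrogen atoms form a chain.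

On geometries from B3LYP-D3(BJ)/def2-SVP throughout: electronic energies in the gas phase, with barriers from the minimum at the reactant end of the path. The barrier of this step: 87.7 kcal/mol at B3LYP/def2-SVP; 87.4 kcal/mol at B3LYP-D3(BJ)/def2-SVP; the move, -0.3 kcal/mol. That move has a median of -0.4 kcal/mol in its class (67 steps computed alike) and runs from -1.0 kcal/mol to 0.0 kcal/mol in eight of ten: this step lies inside that span. In the median the class hardly moves, by -0.4 kcal/mol: what matters is the allowance; for a next step of this class computed alike, add the class's median to its barrier at B3LYP/def2-SVP and allow 0.6 kcal/mol either way for the barrier at B3LYP-D3(BJ)/def2-SVP: in the class itself that held for eight of ten or more of the steps. This step's own two misses: 0.3 kcal/mol with nothing added, 0.1 kcal/mol with the median added (87.3 kcal/mol against 87.4 kcal/mol); the second is within the allowance. This step is itself among the 67 steps counted.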